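Here is a fork for you to work through. Two molecules meet, and they can join in two ways. The first is `[CH:7]#[N+:5][S-:1]`, a chain of three atoms: C7 carries one hydrogen and is triple-bonded to N5, N5 has a formal plus charge, and S1 at the other end has a formal minus charge. The second is `c1ccc([C:3](c2ncco2)=[O:2])cc1`, a ketone: C3 carries a phenyl ring and a five-membered ring holding one oxygen and one nitrogen, and C3 is double-bonded to O2.

What can the chain do with that double bond? Its two ends, C7 and S1, can each bond to one of the two atoms C3 and O2, and there are two ways of pairing them. The pairing is what differs between the paths.

Take the pairing that joins carbon to carbon: the carbon to dipole carbon path, `[CH:7]#[N+:5][S-:1].c1ccc([C:3](c2ncco2)=[O:2])cc1>>c1ccc([C@@:3]2(c3ncco3)[CH:7]=[N:5][S:1][O:2]2)cc1`. The carbon to dipole carbon path: this way round is one of two ways in which these two partners could add; calculation alone does not settle which way such partners take in an experiment. Here C7-C3 forms and S1-O2 forms. Now cross the pairing and you have the carbon to dipole sulfur path, `[CH:7]#[N+:5][S-:1].c1ccc([C:3](c2ncco2)=[O:2])cc1>>c1ccc([C@@:3]2(c3ncco3)[S:1][N:5]=[CH:7][O:2]2)cc1`. Here C7-O2 forms and S1-C3 forms. Trace the new ring in each product. With carbon joined to carbon it runs C3, C7, N5, S1, O2; with carbon joined to sulfur it runs C3, S1, N5, C7, O2. Each product holds a new five-membered ring. On both paths the C3-O2 double bond drops to a single bond, and C7-N5 drops to a double bond.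

That leaves three questions. How far have the new bonds come at each transition state? How high is each barrier? And what goes with the barrier in this pair?

Start with the carbon to dipole carbon path. The optimised structure has lengths of 1.93 Å for C7-C3 and 2.40 Å for S1-O2 at the transition state of the carbon to dipole carbon path. How far have those two bonds come? The bond orders are of Wiberg's kind, in the IAO basis, at B3LYP-D3(BJ)/def2-SVP, and on that measure the two forming bonds have made 43% of their change in bond order on average at the transition state of the carbon to dipole carbon path.

Turn now to the carbon to dipole sulfur path, where different atoms meet. The calculation finds lengths of 1.86 Å for C7-O2 and 2.86 Å for S1-C3 at the transition state of the carbon to dipole sulfur path. On the same measure, the two forming bonds have made 30% of their change in bond order on average.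

How high are the two barriers? You need the ground rules for the energies here: read every energy as electronic energy at ωB97M-V/def2-TZVP on geometries from B3LYP-D3(BJ)/def2-SVP in the gas phase unless the sentence names something else, and every barrier as measured from the separated molecules. With that in hand, put the two paths side by side. As computed, from the carbon to dipole sulfur path to the carbon to dipole carbon path the barrier in electronic energy above the separated molecules at ωB97M-V/def2-TZVP//B3LYP-D3(BJ)/def2-SVP in the gas phase goes up by 8.8 kcal/mol, from 7.4 kcal/mol to 16.2 kcal/mol. Which of the two comes out favoured? The carbon to dipole sulfur path is favoured over the carbon to dipole carbon path, of the paths computed.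

What sets the two transition states apart? Begin with their place along each path. The transition state of the carbon to dipole sulfur path is early, and the transition state of the carbon to dipole carbon path is central. Do the two new bonds move evenly on one path and unevenly on the other? The synchronicity at the transition state of the carbon to dipole sulfur path, 0.82, and that at the transition state of the carbon to dipole carbon path, 0.86, are about the same. Next, look at the share of bond-order change, path against path. The mean share of their change in bond order that the two forming bonds have made at the transition state of the carbon to dipole sulfur path, 30%, is smaller than that at the transition state of the carbon to dipole carbon path, 43%. Does that share go along with the barrier in this pair?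

In this pair the lower barrier in electronic energy above the separated molecules at ωB97M-V/def2-TZVP//B3LYP-D3(BJ)/def2-SVP in the gas phase goes with the smaller mean share of their change in bond order that the two forming bonds have made at the transition state.

Now the reaction energies of the two products. In the calculation, the reaction energy in electronic energy between the separate, relaxed molecules of the two sides at ωB97M-V/def2-TZVP//B3LYP-D3(BJ)/def2-SVP in the gas phase on the carbon to dipole carbon path, -23.7 kcal/mol, is higher than that on the carbon to dipole sulfur path, -35.8 kcal/mol. Put one last comparison beside the gap you have seen: the barrier in electronic energy above the separated molecules at B3LYP-D3(BJ)/def2-SVP in the gas phase on the carbon to dipole carbon path, 13.9 kcal/mol, is higher than that on the carbon to dipole sulfur path, 2.1 kcal/mol.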